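In `C[C:2]1=[C:5](C(F)(F)F)[CH2:6]O[CH2:3]1>>C[c:2]1[c:5](C(F)(F)F)[cH:6]o[cH:3]1.[H][H]`, the reacting carbons C3 and C6 are the two methylene groups of the ring, each bonded to the ring oxygen; C3 bears H3 and one further hydrogen, and C6 bears H6 and one further hydrogen. Next to C3 stands C2, which carries a methyl group, and next to C6 stands C5, which carries the trifluoromethyl group. As drawn, from left to right, this step is a loss of dihydrogen from a five-membered ring (a 1,4-elimination across the ring). The reactant is a dihydrofuran, and its one carbon-carbon double bond, C5-C2, joins those two substituted carbons. The hydrogens that leave are H3 and H6, one from each methylene carbon, so the carbon-hydrogen bonds C3-H3 and H6-C6 break and the new bond H6-H3 forms, giving dihydrogen as the second product. The organic product is a furan: C6-C5 rises to a double bond, C2-C3 rises to a double bond, C5-C2 drops to a single bond, and C3 and C6 each now bear one hydrogen. On geometries from B3LYP-D3(BJ)/def2-SVP throughout: electronic energies in the gas phase, with barriers from the reactant at its lowest located minimum. Between M06-2X/def2-TZVP and ωB97M-V/def2-TZVP this step's barrier moves by -1.9 kcal/mol: from 56.5 kcal/mol to 54.6 kcal/mol. In its class the 266 steps computed alike have a median move of -1.1 kcal/mol; eight of ten of those steps lie between -1.7 kcal/mol and -0.9 kcal/mol: this step lies under the lower end of that span. Take what M06-2X/def2-TZVP gives for the barrier of a next step computed alike, add the class's median, and the result estimates the ωB97M-V/def2-TZVP barrier within an allowance of 0.6 kcal/mol: in the class itself that held for eight of ten or more of the steps. With nothing added this step's barriers at M06-2X/def2-TZVP and at ωB97M-V/def2-TZVP lie 1.9 kcal/mol apart; the median puts the sum at 55.4 kcal/mol, a distance of 0.8 kcal/mol: outside the allowance. This step belongs to the 266 steps counted.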